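Which bonds change in the elementary step `O=C([C@H](N1[C@@H](CCc2c(F)cc(cc2)C(F)(F)F)c2[c:8](nc(n2CC1)C1CC1)[Cl:6])c1ccccc1)NC.[NH:3]1CCCC1>>[C@@H](N1[C@H](c2n(CC1)c(C1CC1)n[c:8]2[NH+:3]1CCCC1)CCc1ccc(C(F)(F)F)cc1F)(c1ccccc1)C(NC)=O.[Cl-:6]`, what does its transition state look like, and how high is its barrier?

C8-N3 has to form and C8-Cl6 has to break. In kind, the step is an attack by a neutral amine on a chlorine-bearing heteroaryl carbon. The heteroaryl ring of the substrate has five members, two of them nitrogen atoms, and the carbon between those two nitrogens carries a cyclopropyl group. C8 sits in this ring and bears the chlorine. One neighbour of C8 is a ring nitrogen; the other is a ring carbon bonded to the stereocentre that carries the two-carbon chain to the fluorinated aryl ring. Further out stand a phenyl group, a methylamide group and a trifluoromethyl group, and none of them is bonded to C8 or N3. N3 is the ring nitrogen of the pyrrolidine and bears one hydrogen. In the product N3 is an ammonium nitrogen that bears one hydrogen, and chlorine is chloride.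

How long are the two reacting bonds at the saddle point? The substrate has a C8-Cl6 separation of 1.72 Å at the start of the path. The two reacting bonds measure 1.84 Å for C8-N3 and 2.04 Å for C8-Cl6 in the transition structure. The finished bond shows C8-N3 of length 1.44 Å at the product end of the path.

In the next lines, bond orders (Wiberg) and charges were taken from GFN2-xTB. What are the bond orders of the two reacting bonds at the saddle point? The computation returns a C8-N3 bond order of 0.46 at the transition state and a C8-Cl6 bond order of 0.63. Which partner gives up charge, and which takes it up? The pyrrolidine has given up charge at the transition state, and the substrate has taken up charge at the transition state.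

How large is the barrier? The zero is the isolated molecules, with gas-phase electronic energy, save where noted. The coordinates and energies were computed with the neural network potential OrbMol v2. The calculation puts the step at a 31.8 kcal/mol barrier. One initial conformer lies behind the barrier. The potential was fitted to ωB97M-V with def2-TZVPD. The energy of the saddle point was lowered by three tenths of a kcal/mol, to match DFT on steps of this kind.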